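`CO[C@@H:3]1[C:1](=O)[CH:8]=[C:7]1c1ccccc1F`

The saturated ring carbon C3 of this cyclobutenone carries a methoxy group and a hydrogen and is joined to the carbonyl carbon C1. The other two ring atoms are the alkene carbons C7 and C8: C7 bears a fluorophenyl group and is bonded to C3, while C8 bears a hydrogen and is bonded to C1. As drawn, the step runs `CO[C@@H:3]1[C:1](=O)[CH:8]=[C:7]1c1ccccc1F>>CO/[CH:3]=[C:7](\c1ccccc1F)[CH:8]=[C:1]=O`. As drawn, from left to right, this step is an electrocyclic ring opening of a cyclobutenone to a vinylketene. The bond C1-C3 breaks, C7-C3 rises to a double bond, C1-C8 rises to a double bond and C8-C7 drops to a single bond. The open form carries a ketene at C1 and the methoxy group on the new double bond at C3.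

The forecaster reasoned that the methoxy group would rotate outward and feed a lone pair into the breaking bond. It reasoned that this help should place the barrier below that of the parent cyclobutenone. The forecaster argued that turning a ketone into a ketene costs energy and that this cost should leave the open form above the ring. It reasoned that conjugation of the enol ether and of the aryl ring should trim that cost.

Throughout, the level is ωB97M-V/def2-TZVP//B3LYP-D3(BJ)/def2-SVP in the gas phase and the energies are given in electronic energy, unless something else is named; a barrier is counted from the reactant at its lowest located minimum. The calculation finds a barrier in electronic energy above the reactant at its lowest located minimum at ωB97M-V/def2-TZVP//B3LYP-D3(BJ)/def2-SVP in the gas phase that comes to 27.4 kcal/mol. On the height of this saddle point, the blind forecast of 23.0 kcal/mol for the barrier in electronic energy above the reactant at its lowest located minimum at ωB97M-V/def2-TZVP//B3LYP-D3(BJ)/def2-SVP in the gas phase was 4.4 kcal/mol too low.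

The next kind of energy carries the zero-point term and yields a barrier in electronic energy with zero-point energy above the reactant at its lowest located minimum at ωB97M-V/def2-TZVP//B3LYP-D3(BJ)/def2-SVP in the gas phase that comes to 25.6 kcal/mol. The enthalpy of activation is the heat content of the saddle point minus that of the reactant, with the zero-point and thermal terms included, at constant pressure. For this quantity the step shows a barrier in enthalpy above the reactant at its lowest located minimum at ωB97M-V/def2-TZVP//B3LYP-D3(BJ)/def2-SVP in the gas phase that comes to 25.7 kcal/mol. The harmonic treatment of free energy brings a barrier in free energy (harmonic, 1 atm) above the reactant at its lowest located minimum at ωB97M-V/def2-TZVP//B3LYP-D3(BJ)/def2-SVP in the gas phase that comes to 25.1 kcal/mol. Treating the low modes after Grimme yields a barrier in free energy (low modes after Grimme, 1 atm) above the reactant at its lowest located minimum at ωB97M-V/def2-TZVP//B3LYP-D3(BJ)/def2-SVP in the gas phase that comes to 25.4 kcal/mol. On the molar standard state, the harmonic treatment brings a barrier in free energy (harmonic, 1 M) above the reactant at its lowest located minimum at ωB97M-V/def2-TZVP//B3LYP-D3(BJ)/def2-SVP in the gas phase that comes to 25.1 kcal/mol. The low-mode treatment on that standard state yields a barrier in free energy (low modes after Grimme, 1 M) above the reactant at its lowest located minimum at ωB97M-V/def2-TZVP//B3LYP-D3(BJ)/def2-SVP in the gas phase that comes to 25.4 kcal/mol.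

The structures now stay fixed while the method changes. Keeping the structures of the saddle point and of the minima on both sides as B3LYP-D3(BJ)/def2-SVP gave them, the barrier in electronic energy above the reactant at its lowest located minimum in the gas phase is 23.1 kcal/mol at B3LYP-D3(BJ)/def2-SVP, 27.9 kcal/mol at ωB97X-D/6-311+G(d,p), 28.4 kcal/mol at ωB97X-D/def2-SVP, 27.5 kcal/mol at ωB97X-D/def2-TZVP and 27.4 kcal/mol at ωB97M-V/def2-TZVP. In one comparison, in electronic energy in the gas phase, the change from B3LYP-D3(BJ)/def2-SVP to ωB97X-D/def2-SVP//B3LYP-D3(BJ)/def2-SVP raises the barrier, counted from the reactant at its lowest located minimum, by 5.3 kcal/mol. In another, in electronic energy in the gas phase, the change from B3LYP-D3(BJ)/def2-SVP to ωB97X-D/def2-TZVP//B3LYP-D3(BJ)/def2-SVP raises the barrier, counted from the reactant at its lowest located minimum, by 4.4 kcal/mol. In a third, in electronic energy in the gas phase, the change from B3LYP-D3(BJ)/def2-SVP to ωB97X-D/6-311+G(d,p)//B3LYP-D3(BJ)/def2-SVP raises the barrier, counted from the reactant at its lowest located minimum, by 4.8 kcal/mol.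

The step leads to the open ketene. The path ends with a 3.1 kcal/mol reaction energy in electronic energy between the minima at the two ends of the path at ωB97M-V/def2-TZVP//B3LYP-D3(BJ)/def2-SVP in the gas phase. The same path has a 1.5 kcal/mol reaction energy in electronic energy between the minima at the two ends of the path at B3LYP-D3(BJ)/def2-SVP in the gas phase. The two sides show a 3.1 kcal/mol reaction energy in electronic energy between the separate, relaxed molecules of the two sides at ωB97M-V/def2-TZVP//B3LYP-D3(BJ)/def2-SVP in the gas phase. The blind forecast of 3.0 kcal/mol for the reaction energy in electronic energy between the separate, relaxed molecules of the two sides at ωB97M-V/def2-TZVP//B3LYP-D3(BJ)/def2-SVP in the gas phase was 0.1 kcal/mol too low, which counts as a hit.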